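Which groups sit on the reacting atoms? The reaction as drawn is `C[N+:5](C)([CH2:2][CH3:4])[CH-:8][c:9]1cccc(Cl)c1>>[CH2:4]=[CH2:2].C[N:5](C)[CH2:8][c:9]1cccc(Cl)c1`.

In the reactant, N5 bears the formal positive charge and four carbon groups: two methyl groups, an ethyl group joined through C2, and C8. C8 bears the formal negative charge, one hydrogen and C9, a carbon of a phenyl ring with a chlorine at the meta position. C4 is the methyl end of the ethyl group, and H4 is one of its three hydrogens.

The step drawn here, read from left to right, is an alpha',beta elimination of a free ammonium ylide over five centres, the ylide carbon taking the beta hydrogen, giving an alkene and a tertiary amine.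

Which bonds change? H4 passes from C4 to C8: H4-C4 breaks and H4-C8 forms. C2-N5 breaks in the same step, and C4-C2 rises to a double bond.

What do the two products consist of? Ethene, `[CH2:4]=[CH2:2]`, consists of C2 and C4 with their remaining hydrogens. The amine `C[N:5](C)[CH2:8][c:9]1cccc(Cl)c1` has a neutral N5 bearing two methyl groups and C8. C8 is now a methylene carbon, with the former H4 as one of its two hydrogens and the chlorinated ring on C9.

Every structure stays as optimised in the gas phase; a solvent model changes the energy alone; every barrier here is an electronic energy at B3LYP-D3(BJ)/def2-SVP; barriers are heights above the reactant at its lowest located minimum.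

This step's barrier is 17.6 kcal/mol in a conductor-like polarizable continuum model of acetonitrile and 19.2 kcal/mol in the SMD (solvation model based on density) continuum model of acetonitrile; that makes a shift of +1.6 kcal/mol.

Across the 35 steps counted in this class, this change of model moves the barrier by +1.5 kcal/mol in the median; +1.0 kcal/mol to +1.7 kcal/mol covers eight of ten steps; this step belongs to those counted and lies within that span.

Where a further step of this class comes in, to get the barrier in the SMD model of acetonitrile, add 1.5 kcal/mol to the one in the conductor-like model of acetonitrile, the margin being 0.5 kcal/mol, the span's greatest distance from the median; the margin speaks of the shift alone and leaves open whether either model is right.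

With this step's own numbers the rule reads 17.6 kcal/mol plus 1.5 kcal/mol, or 19.1 kcal/mol, beside 19.2 kcal/mol computed in the SMD model of acetonitrile, so that 0.1 kcal/mol lies between the two, inside the margin; without the 1.5 kcal/mol of the rule the gap is 1.6 kcal/mol. On the same geometries the more reliable ωB97M-V/def2-TZVP puts this step's gas-phase barrier 9.8 kcal/mol higher than B3LYP-D3(BJ)/def2-SVP does.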